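`[CuH:1]<-1(<-[CH:3](COC(=O)Nc2ccc(nc2N)NCc2ccc(Cl)cc2)=[CH2:4]1)<-[C:5]1N(c2c(cccc2C)C)C=CN1c1c(C)cccc1C`

The allyl carbamate you asked about sits side-on on Cu1, held through its alkene C3-C4. Here is the step: `[CuH:1]<-1(<-[CH:3](COC(=O)Nc2ccc(nc2N)NCc2ccc(Cl)cc2)=[CH2:4]1)<-[C:5]1N(c2c(cccc2C)C)C=CN1c1c(C)cccc1C>>[Cu:1]([C@@H:3]([CH3:4])COC(Nc1ccc(NCc2ccc(Cl)cc2)nc1N)=O)<-[C:5]1N(C=CN1c1c(cccc1C)C)c1c(cccc1C)C`

Start with the alkene. C4 is its terminal carbon, and C3 carries the methylene that leads to the carbamate oxygen. The carbamate nitrogen bears a pyridine ring with an amino group and a para-chlorobenzylamino group. Now look at the metal. At the start Cu1 carries a dixylyl imidazolylidene carbene. The carbene carbon is C5, and Cu1 also carries the hydride H1.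

The drawing shows an insertion of an alkene into a copper-hydrogen bond that leaves copper on the inner carbon.

By the drawing, C4-H1 forms, and Cu1-H1 and Cu1-C4 break. After the step, Cu1 stays on C3, C4 has become a methyl group, and C3 is a stereocentre. The pyridine end and the carbene ring keep all their bonds in the drawing, and your attention can stay on the metal and the old alkene.

The neural network potential OrbMol v2 gave both energies and geometries; OrbMol v2 imitates ωB97M-V/def2-TZVPD, and a small network taught at that level on similar steps corrected geometries and energies alike.

The drawing still leaves some questions open. Does the alkene have another way to sit in this step? The direction of addition was set by the drawing and not found by the calculation, and the direction with Cu1 on C4 is not told here. Does the hydride have another target in this molecule, such as the carbamate carbonyl? Whether the hydride would take another group of the molecule first was not examined. Which spin state applies? All three points were computed with paired spins, as a singlet.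

Now follow the shape, beginning with the hydrogen on its way across. Cu1-H1 is 1.57 Å before the step and 1.60 Å at the transition state, and at the saddle point C4-H1 measures 1.60 Å. What does the copper do with the carbon that receives it? Cu1-C4 passes from 2.00 Å before the step to 1.99 Å at the transition state. What becomes of the alkene itself? C3-C4 is 1.39 Å before the step and 1.46 Å at the saddle point. Does the carbene stay on the metal at that point? Cu1-C5 is 1.91 Å in the transition structure. What about the shape after the step? No bond lengths are given for the end, as too few were checked.

What does the climb cost?

Gas-phase electronic energy is meant, measured from the first minimum.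

This step has a barrier that comes to 12.0 kcal/mol.

One initial conformer lies behind the barrier.

The step ends 20.4 kcal/mol below its start, which leaves 32.4 kcal/mol for the reverse step. When you read these energies, keep one thing in mind. Zero-point energy is missing from the electronic energies, while a hydrogen moves in this step. And what of the rest of the catalytic cycle around this step?

The earlier and later steps of the cycle were not computed.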